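Notes on one change. Both reactions use the same diene, `[CH2:3]=[CH:6][C:8](=[CH2:7])F`, with fluorine on C8. The dienophile is a five-membered ring ketone: `C[C:1]1=[CH:2]CCC1=O` in the methyl member, `CO[C:1]1=[CH:2]CCC1=O` in the methoxy member. The varied group sits on C1, the alkene carbon bonded to the carbonyl carbon, and C2 is the other alkene carbon, carrying one hydrogen. Two bonds form, C3-C2 and C7-C1. The varied group therefore stands directly on an atom that gains a bond. In both members the path is exo, and the reacting atoms form a ring of six atoms at the transition state.

What would the group do, going by the structures alone? The forecaster reasoned that the electrophilicity of the alkene, supplied by the carbonyl, would set the barrier. The forecaster assumed that a methyl group on C1 would donate weakly. It reasoned that a methoxy group there would donate much more strongly into the alkene and would push density onto C2. Its inductive pull was thought to offset this only partly. The forecaster concluded that this deactivation would outweigh everything else, and that the methoxy member would have the higher barrier.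

Unless something else is named, an energy here is an electronic energy at ωB97M-V/def2-TZVP on geometries from B3LYP-D3(BJ)/def2-SVP in the gas phase, and a barrier is counted from the separated molecules. The blind forecast that the methyl member would have the lower barrier does not hold: the barrier in electronic energy above the separated molecules at ωB97M-V/def2-TZVP//B3LYP-D3(BJ)/def2-SVP in the gas phase for the methoxy member, 21.3 kcal/mol, is lower than that for the methyl member, 23.6 kcal/mol. On the size of the difference, the blind forecast of 1.5 kcal/mol for the gap by which the methyl member would lie below the other, both barriers taken in electronic energy above the separated molecules at ωB97M-V/def2-TZVP//B3LYP-D3(BJ)/def2-SVP in the gas phase, came out 3.8 kcal/mol too large. Taken from one member to the other, the barrier in electronic energy above the separated molecules at ωB97M-V/def2-TZVP//B3LYP-D3(BJ)/def2-SVP in the gas phase of the methoxy member lies 2.3 kcal/mol below that of the methyl member. For comparison, the barrier in electronic energy above the separated molecules at B3LYP-D3(BJ)/def2-SVP in the gas phase for the methoxy member, 12.4 kcal/mol, is lower than that for the methyl member, 17.0 kcal/mol.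

Now each transition state, bond by bond. The charges are IAO charges and the bond orders are of Wiberg's kind, in the IAO basis, at B3LYP-D3(BJ)/def2-SVP. The varied group stands on C1. Start with the bond at that carbon, C7-C1: the share of its change in bond order that C7-C1 has made at the transition state of the methyl member, 28%, is larger than that at the transition state of the methoxy member, 16%. Then the bond at the other alkene carbon, C3-C2: the share of its change in bond order that C3-C2 has made at the transition state of the methoxy member, 52%, is larger than that at the transition state of the methyl member, 44%. Within the methoxy member, at the transition state of the methoxy member, C7-C1 is less advanced than C3-C2. The transition state is early in both members. As for where the step ends, the reaction energy in electronic energy between the separate, relaxed molecules of the two sides at ωB97M-V/def2-TZVP//B3LYP-D3(BJ)/def2-SVP in the gas phase for the methyl member, -40.0 kcal/mol, and that for the methoxy member, -39.6 kcal/mol, are about the same.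

Next come the charges on the two atoms of C7-C1. On the carbon bearing the varied group, the charge on C1 at the transition state of the methoxy member, 0.16 e, is more positive than that at the transition state of the methyl member, -0.02 e. On its partner in that bond, the charge on C7 at the transition state of the methoxy member, -0.36 e, is more negative than that at the transition state of the methyl member, -0.30 e. At the atoms of the other forming bond, the two members are about the same in the charge on C3 and the charge on C2, all at the transition state.

Does the charge on C7 go along with the barrier here?

In this pair the lower barrier in electronic energy above the separated molecules at ωB97M-V/def2-TZVP//B3LYP-D3(BJ)/def2-SVP in the gas phase goes with the more negative charge on C7 at the transition state.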